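Look at the groups on the reacting atoms in this drawing: `C/[N:5]=[C:4](\C)[O:7][C:3](=O)c1cccnc1>>C[N:5]([C:4](C)=[O:7])[C:3](=O)c1cccnc1`. As drawn, from left to right, this step is a Mumm rearrangement.

What do you find in the reactant, `C/[N:5]=[C:4](\C)[O:7][C:3](=O)c1cccnc1`? Start in the middle of the chain, at C4. It carries a methyl group, a double bond to N5 and a single bond to O7. N5 has one further substituent, a second methyl group. O7 is the bridge, and its other bond runs to C3. And what sits on C3? A carbonyl oxygen and a pyridine ring, joined through a ring carbon. That ring has six atoms, five carbons and one nitrogen. The ring nitrogen stands two bonds from the ring carbon that bears the carbonyl group.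

Now, which bonds change? Go through them by their labels. N5-C3 forms, a new bond between the nitrogen and the carbonyl carbon. O7-C3 breaks, and O7 parts from the carbonyl carbon it held in the reactant. C4-O7 rises to a double bond. C4-N5 drops to a single bond. What stays in place? Each methyl group stays on its atom, and C3 keeps its carbonyl oxygen and its pyridine ring.

What is new in the product, `C[C:4](=[O:7])[N:5](C)[C:3](=O)c1cccnc1`? It is an imide. N5 now bears three carbons: its methyl carbon, C3 and C4. O7 is now the carbonyl oxygen of C4, which with its methyl group forms an acetyl group.

The geometries come from B3LYP-D3(BJ)/def2-SVP; the barriers, electronic energies in the gas phase, count from the reactant at its lowest located minimum. This step's barrier reads 20.9 kcal/mol at B3LYP-D3(BJ)/def2-SVP and 20.8 kcal/mol at B3LYP-D3(BJ)/def2-TZVP, a move by -0.1 kcal/mol. Of its class 52 steps are computed alike: for them that move has a median of 0.0 kcal/mol, and eight of ten lie between -0.5 kcal/mol and +0.5 kcal/mol: this step lies inside that span. A small median move, 0.0 kcal/mol: what counts on a next step of this class computed alike is the allowance, 0.5 kcal/mol around the barrier at B3LYP-D3(BJ)/def2-SVP with the median added: it held in eight of ten or more of these steps. This step's own sum, 20.9 kcal/mol, misses its barrier at B3LYP-D3(BJ)/def2-TZVP by 0.1 kcal/mol: within the allowance; without the median added the miss is 0.1 kcal/mol; this step is itself among the 52 steps counted.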